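In the reaction as drawn, `C=[N:4]C(N)[CH:5]=[C:3]=[CH2:8]>>C=[N+:4]1[C@@H](N)[CH-:5][C:3]1=[CH2:8]`, one open-chain molecule carries an allene and an imine on a single saturated carbon, and that unlabelled carbon also bears an amino group and a hydrogen. A carbon-nitrogen bond forms and a carbon-carbon double bond becomes a single bond: this pattern the step shares with the other members of its class, steps that start from one molecule, all from a public data set, all recomputed alike. For the class it counts which bonds change and which of them share an atom, nothing else in the molecule; no member has more than 10 non-hydrogen atoms. The imine nitrogen N4 is bonded to the saturated carbon and, by a double bond, to an unlabelled methylene carbon. The only carbon neighbour of the saturated carbon is C5, which bears one hydrogen and forms one end of the allene. C3 is the central allene carbon, doubly bonded to C5 and to the terminal methylene carbon C8. Two atoms, the saturated carbon and C5, stand between N4 and C3 in the chain. N4-C3 forms, and C5-C3 drops to a single bond. The new bond closes a four-membered ring of N4, C3, C5 and the carbon with the amino group. In the drawn product, N4 bears a formal positive charge and has three carbon neighbours, C5 bears a formal negative charge beside its hydrogen, and C3 carries C8 as an exocyclic methylene. On geometries from B3LYP-D3(BJ)/def2-SVP throughout: electronic energies in the gas phase, with barriers from the minimum at the reactant end of the path. This step's barrier reads 39.5 kcal/mol at B3LYP/def2-SVP and 39.1 kcal/mol at B3LYP-D3(BJ)/def2-SVP, a move by -0.4 kcal/mol. The class's own record, 96 steps computed alike: a median move of -0.4 kcal/mol, eight of ten from -1.3 kcal/mol to +0.4 kcal/mol: this step lies inside that span. -0.4 kcal/mol: so small is the class's median move between B3LYP/def2-SVP and B3LYP-D3(BJ)/def2-SVP; for a next step of this class computed alike the allowance is what matters, 0.9 kcal/mol around the barrier at B3LYP/def2-SVP with the median added; eight of ten or more of the counted steps lay inside. Taken as it is, this step's barrier at B3LYP/def2-SVP misses the one at B3LYP-D3(BJ)/def2-SVP by 0.4 kcal/mol; once the median is added the distance is 0.0 kcal/mol (the sum: 39.1 kcal/mol): within the allowance. This step is one of the 96 steps counted.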